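Which groups sit on the reacting atoms, and which atoms react? The reaction is drawn as `C[C:7]#[N+:5][N-:3]c1ccccc1.CCO[C:2]#[CH:8]>>CCO[c:2]1[n:3](-c2ccccc2)[n:5][c:7](C)[cH:8]1`.

The step drawn here, read from left to right, is a 1,3-dipolar cycloaddition of a nitrile imine to an alkyne.

What does the nitrile imine carry? Its reacting atoms form a chain of three: C7, N5 and N3. C7 bears a methyl group and is joined to N5 by a triple bond. N5 carries a formal positive charge and has no substituent of its own. N3, at the far end of the chain, carries a formal negative charge and bears a phenyl group.

What does the alkyne carry? Its triple bond has two different ends. C2 bears an ethoxy group, attached through oxygen, and C8 bears one hydrogen atom, which makes this a terminal alkyne.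

Which bonds join the two molecules? Two bonds form, one at each end of the nitrile imine chain: C7-C8 forms and N3-C2 forms.

What becomes of the two triple bonds? The left side of the drawing has C7-N5 and C8-C2 as triple bonds. On the right side neither is triple, and each stands as a bond of the ring.

What is new in the product? It has a five-membered ring of three carbons and two neighbouring nitrogens, drawn with no formal charges. In this ring N3 bears the phenyl group, C2 the ethoxy group, C7 the methyl group and C8 its hydrogen.

Both barriers count from the separated molecules, at B3LYP-D3(BJ)/def2-SVP in the gas phase, with geometries and harmonic frequencies of that level; in this class two molecules meet at the saddle point.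

Vibrations keep half a quantum each even at absolute zero: the zero-point energy; its change on the way to the saddle point goes into the barrier.

For this step the calculation gives 2.9 kcal/mol in electronic energy and 3.3 kcal/mol with zero-point energy: its correction is +0.4 kcal/mol.

155 steps counted for the class: a median correction of +0.7 kcal/mol, four in five between +0.4 kcal/mol and +1.1 kcal/mol; this step's correction lies at the lower end of that range.

To estimate a further step of this class, add 0.7 kcal/mol to its electronic barrier and expect to be within 0.4 kcal/mol, as for at least four in five counted steps.

The rule's answer for this step is 3.6 kcal/mol, the calculated barrier 3.3 kcal/mol; they part by 0.3 kcal/mol: inside the margin.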